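`n1c2[c:1](nc(-c3ccccc3)nc2n(Cc2ccccc2)n1)[NH:2][C:6]([c:4]1scc[cH:5]1)=[O:7]`

A: The core is a pyrimidine fused to a triazole. A benzyl group sits on a triazole nitrogen, a phenyl ring sits on the pyrimidine carbon flanked by the ring nitrogens, and C1 of the pyrimidine carries the amide nitrogen N2, which bears H2. From N2 the carbonyl carbon C6, with O7, leads to C4, the thiophene carbon beside sulfur.

B: Drawn out, it reads `n1c2[c:1](nc(-c3ccccc3)nc2n(Cc2ccccc2)n1)[NH:2][C:6]([c:4]1scc[cH:5]1)=[O:7]`. The moving part is C6-N2.

A: No bond forms or breaks: this is a rotation around the carbon-nitrogen bond of an N-aryl amide.

B: Where do the figures come from?

A: The neural network potential OrbMol v2 provided both geometries and energies.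

B: The forecast came first, made blind from the drawing.

A: The forecaster took C6-N2 for an amide bond whose turning broke the overlap of the nitrogen lone pair with the carbonyl. That overlap looked already weakened on both sides, with the nitrogen also donating into the electron-poor fused ring through C1 and the thiophene donating into the carbonyl at C6, and the gas phase gave the polar planar form no support, so the barrier was placed below that of an ordinary secondary amide. The start, with H2 beside O7, was read as a strained cis-type form, with the fused ring pointing toward the thiophene. The usual trans form at the end pushed O7 against a ring nitrogen lone pair on either flank of C1, so the forecaster put the start only slightly above the end. At the saddle the carbonyl plane was pictured standing roughly perpendicular to the nitrogen plane, with N2 pyramidalised and its lone pair turned into the heteroaryl ring. The axis was taken to lengthen toward a single bond, as the ring still took up the lone pair.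

B: Gas-phase electronic energy is meant, counted from the first minimum, save where noted. The turn passes a saddle point 4.8 kcal/mol above the start in electronic energy and costs a free energy barrier of 4.7 kcal/mol at 298 K (low modes after Grimme). A single starting conformer underlies the barrier. The guess for the barrier in electronic energy, 12.5 kcal/mol, turned out 7.7 kcal/mol too high. The potential was fitted to ωB97M-V in def2-TZVPD.

A: How do the two ends compare?

B: The end minus the start comes to -0.4 kcal/mol in electronic energy, and the two count as level. The free energy of the step at 298 K comes to -0.6 kcal/mol.

A: Which atoms flank O7?

B: The side of O7 is held by H2 before the turn and by C1 after the turn. At the transition state H2 and C1 straddle the carbonyl plane and lean toward O7.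

A: What do the torsions read?

B: The torsion angle O7-C6-N2-H2 reads 77° in the transition structure, against about 20° before the turn and about 150° after the turn. The torsion angle O7-C6-N2-C1 runs from about -145° through -65° at the saddle to about -5°.

A: And the axis?

B: C6-N2 is 1.40 Å before the turn, 1.46 Å at the transition state and 1.40 Å after the turn. The guess of 1.43 Å for the axis at the saddle point lay 0.03 Å too short.

A: What happens at N2 and the carbonyl?

B: The sum of the three bond angles at N2 reads about 350° at the transition state, against 359° before the turn and 355° after the turn. Only one of the two ways over the top was calculated. C6-O7 stands at 1.20 Å at the transition state, against 1.21 Å before the turn and 1.20 Å after the turn.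

A: Does anything else move?

B: A turn about N2-C1 comes with the motion. A turn about C6-C4 comes with the motion. The tilt about C6-C4, counted from flat, goes from about 30° before the turn to about 0° in the transition state and to about 20° after the turn.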